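Notes to self on one hydrogen-pair transfer. What the forecaster could see: the drawn structures, the bonds that change, the level and the medium. What it could not see: any number from the calculation.

The reaction as drawn is `[H]/[N:8]=[CH:5]/OC.N[NH:4][NH2:9]>>CO[CH2:5][NH2:8].[H]/[N:9]=[N:4]\N`. The reactants are `[H]/[N:8]=[CH:5]/OC` and `N[NH:4][NH2:9]`, and the products are `CO[CH2:5][NH2:8]` and `[H]/[N:9]=[N:4]\N`. Reading the drawings: N4-H4 breaks and N9-H9 breaks on the chain of three nitrogens. C5-H4 forms and N8-H9 forms on the other reactant. N4-N9 rises to a double bond, and C5-N8 drops to a single bond. C5 carries the methoxy group. The reacting atoms N9, H9, N8, C5, H4 and N4 close a ring of six at the saddle point.

Now the forecast, kept short. The forecaster reasoned that a weak single bond between two nitrogens would turn into a stronger double bond. It reasoned that the other reactant would trade its double bond for two strong bonds to hydrogen. The forecaster concluded that the product side should lie clearly below the reactant side. The forecaster inferred that the transition state would therefore be early. The breaking N9-H9 was expected to be only slightly stretched. The forming N8-H9 was expected to be still clearly longer than a finished bond. For the barrier the forecaster argued that a cyclic transfer of two hydrogens with such a driving force should cost a middling amount. The forecaster thought that the amino groups on the nitrogen chain would help the new double bond, and that this would bring the barrier down.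

Next, what the calculation gives, geometry before energy. The four distances in the ring at the saddle point come out as 1.55 Å for C5-H4 and 1.14 Å for N8-H9 and 1.15 Å for N4-H4 and 1.50 Å for N9-H9 at the transition state. Setting the two bonds of the nitrogen chain side by side: N9-H9 at the transition state, 1.50 Å, is longer than N4-H4, 1.15 Å.

For the bond orders I need the convention written down once: bond orders are Wiberg bond orders in the IAO basis and charges are IAO charges, at B3LYP-D3(BJ)/def2-SVP on the data set's geometries. On the two bonds of H9: N8-H9 stands at 68% of its change in bond order at the transition state, and N9-H9 stands at 68% of its change in bond order. On the two bonds of H4: C5-H4 stands at 29% of its change in bond order, and N4-H4 stands at 29% of its change in bond order. Comparing the two hydrogens: N8-H9 is further along than C5-H4 at the transition state, and at the transition state, N9-H9 is further along than N4-H4. Over all four, on average the four forming and breaking bonds stand at 48% of their change in bond order at the transition state. The calculation also gives a synchronicity of 0.73 at the transition state. The two backbone bonds show up as N4-N9 with a bond order of 1.29 at the transition state and C5-N8 with a bond order of 1.32.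

Energies need their convention as well: the level is B3LYP-D3/TZVP in the gas phase and the energies are given in electronic energy, unless something else is named; a barrier is counted from the separate reactants, each as the data set optimised it on its own. The energies are the RGD1 data set's own, at B3LYP-D3/TZVP; the set assigned the saddle point to this reaction with a trained classifier and reports no path followed from it at a DFT level; bond orders and charges are ours, at B3LYP-D3(BJ)/def2-SVP on the data set's geometries. The calculation gives a barrier of 42.5 kcal/mol in electronic energy at B3LYP-D3/TZVP in the gas phase (above the separate reactants, each as the data set optimised it on its own). For the balance between the two sides it gives a reaction energy of -0.2 kcal/mol in electronic energy at B3LYP-D3/TZVP in the gas phase (between the molecules of the two sides, each as the data set optimised it on its own). At this level, and counted that way, the calculation puts the product side higher than the forecaster expected, relative to the reactant side. For the back reaction it gives a reverse barrier of 42.7 kcal/mol in electronic energy at B3LYP-D3/TZVP in the gas phase (above the separate products, each as the data set optimised it on its own).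

Now the verdicts, item by item. On the barrier: the blind forecast of 23.0 kcal/mol for the barrier in electronic energy at B3LYP-D3/TZVP in the gas phase (above the separate reactants, each as the data set optimised it on its own) came out 19.5 kcal/mol too low. On where the saddle point sits between the two sides: the blind forecast that the transition state would be early does not hold: this is a central transition state. On the forming bond of H9: the blind forecast of 1.38 Å for N8-H9 at the transition state came out 0.24 Å too long. On the breaking bond of H9: the forecast of 1.20 Å for N9-H9 came out 0.30 Å too short. A second calculation, at the more reliable ωB97M-V/def2-TZVP//B3LYP-D3(BJ)/def2-SVP and with each molecule at its lowest located minimum, gives this step a forward barrier of 52.5 kcal/mol.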